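`CC(C)C/[C:1](=[CH:3]/[CH-:8][N+:7]#[C:6]C)[CH3:4]`

C1 carries an isobutyl group and the methyl carbon C4, and it is double-bonded to C3. C3 is joined to C8, which bears the formal negative charge; C8 is joined to N7, which bears the formal positive charge. N7 is triple-bonded to C6, and C6 carries a methyl group of its own. One of the hydrogens on C4 is named H4. The reaction as drawn is `CC(C)C/[C:1](=[CH:3]/[CH-:8][N+:7]#[C:6]C)[CH3:4]>>CC(C)C[C:1](/[CH:3]=[CH:8]\[N:7]=[CH:6]\C)=[CH2:4]`.

The step drawn here, read from left to right, is a [1,6] shift of hydrogen from a methyl group, cis to the dipole on the far carbon of the vinyl group, to the nitrile carbon of a C-vinyl nitrile ylide, giving a 2-azatriene.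

The chain C4, C1, C3, C8, N7, C6 links the carbon that gives up H4 to the carbon that receives it. The bond H4-C6 forms and H4-C4 breaks. In the same step C4-C1 rises to a double bond, C1-C3 drops to a single bond, C3-C8 rises to a double bond and N7-C6 drops to a double bond. The product carries no formal charges, and C6 bears the former H4 and its methyl group.

The saddle point and the minima on both sides were optimised at B3LYP-D3(BJ)/def2-SVP in the gas phase; every other level named here is a single point on those structures. What energy separates the reactant from the saddle point, what energy separates it from the product, and how far do these numbers differ from level to level?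

What follows is electronic energy at B3LYP-D3(BJ)/def2-SVP in the gas phase, with each barrier counted from the reactant at its lowest located minimum, wherever nothing else is named. For the optimised structures, the calculation gives a barrier of 12.8 kcal/mol above the reactant at its lowest located minimum, in electronic energy at B3LYP-D3(BJ)/def2-SVP in the gas phase. Between the two ends of the step lies a -23.2 kcal/mol reaction energy between the reactant and the product, each at its lowest located minimum, in electronic energy at B3LYP-D3(BJ)/def2-SVP in the gas phase.

Which numbers appear when the basis set alone is exchanged? The first single point returns a barrier of 12.7 kcal/mol above the reactant at its lowest located minimum, in electronic energy at B3LYP-D3(BJ)/6-31G(d)//B3LYP-D3(BJ)/def2-SVP in the gas phase. Beside that barrier stands a -24.8 kcal/mol reaction energy between the reactant and the product, each at its lowest located minimum, in electronic energy at B3LYP-D3(BJ)/6-31G(d)//B3LYP-D3(BJ)/def2-SVP in the gas phase. Going from B3LYP-D3(BJ)/def2-SVP to B3LYP-D3(BJ)/6-31G(d)//B3LYP-D3(BJ)/def2-SVP, in electronic energy in the gas phase, moves the barrier, counted from the reactant at its lowest located minimum, by 0.1 kcal/mol: the two values count as about the same.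

Which numbers appear when the functional and the basis set are both exchanged? The next single point returns a barrier of 15.4 kcal/mol above the reactant at its lowest located minimum, in electronic energy at M06-2X/6-311+G(d,p)//B3LYP-D3(BJ)/def2-SVP in the gas phase. The two ends of the step then stand at a -26.1 kcal/mol reaction energy between the reactant and the product, each at its lowest located minimum, in electronic energy at M06-2X/6-311+G(d,p)//B3LYP-D3(BJ)/def2-SVP in the gas phase. Going from B3LYP-D3(BJ)/def2-SVP to M06-2X/6-311+G(d,p)//B3LYP-D3(BJ)/def2-SVP, in electronic energy in the gas phase, raises the barrier, counted from the reactant at its lowest located minimum, by 2.6 kcal/mol.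

One further functional remains, on that same basis set. Its single point returns a barrier of 13.9 kcal/mol above the reactant at its lowest located minimum, in electronic energy at ωB97X-D/6-311+G(d,p)//B3LYP-D3(BJ)/def2-SVP in the gas phase. For the two ends of the step it returns a -25.8 kcal/mol reaction energy between the reactant and the product, each at its lowest located minimum, in electronic energy at ωB97X-D/6-311+G(d,p)//B3LYP-D3(BJ)/def2-SVP in the gas phase. Going from B3LYP-D3(BJ)/def2-SVP to ωB97X-D/6-311+G(d,p)//B3LYP-D3(BJ)/def2-SVP, in electronic energy in the gas phase, raises the barrier, counted from the reactant at its lowest located minimum, by 1.1 kcal/mol.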